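`COC(OC)[n:5]1[n:1][c:4](-c2ccccc2)[o:8][c:6]1=O`

The bonds at issue are C4-O8 and N5-C6, both of them read from the reaction as drawn: `COC(OC)[n:5]1[n:1][c:4](-c2ccccc2)[o:8][c:6]1=O>>COC(OC)[N-:5][N+:1]#[C:4]c1ccccc1.O=[C:6]=[O:8]`. The step drawn here, read from left to right, is a loss of carbon dioxide from a 1,3,4-oxadiazol-2(3H)-one to a nitrile imine.

The reactant is built on a five-membered ring of N5, N1, C4, O8 and C6, and it carries no formal charges. N5 is bonded to N1 and C6, and its substituent outside the ring is a carbon bearing one hydrogen and two methoxy groups. C4 bears a phenyl group, is joined to O8 by a single bond and is drawn with a double bond to N1. C6 is a carbonyl carbon, bonded to O8 and N5, with its double-bonded oxygen outside the ring.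

C4-O8 breaks and N5-C6 breaks, and the drawing shows no bond forming between atoms that were apart. The ring opens at these two places and falls into two molecules. One of them holds C6, O8 and the carbonyl oxygen: C6-O8 rises to a double bond, and C6 is the central carbon of carbon dioxide. The other is an open chain of C4, N1 and N5. Its C4-N1 bond is drawn as a triple bond, N1 has a formal positive charge, and N5 has a formal negative charge and two bonded neighbours.

No structure was relaxed in a solvent model: each such model acts on the gas-phase geometries as they are; barriers are told in electronic energy, at B3LYP-D3(BJ)/def2-SVP; each barrier stands above the reactant at its lowest located minimum. The barrier of this step is 52.1 kcal/mol in the gas phase, 50.0 kcal/mol in a conductor-like polarizable continuum model of toluene; that makes a shift of -2.1 kcal/mol. With 111 steps of this class counted, the shifts centre on a median of -2.1 kcal/mol, with eight of ten inside -2.8 kcal/mol to -1.4 kcal/mol; this step, itself counted, lies within that span. For a further step that belongs to this class, the class's rule gives that step's barrier in the conductor-like model of toluene as the one in the gas phase less 2.1 kcal/mol, the margin being 0.7 kcal/mol (so far does the span reach from its median); the margin takes up the spread of the shift: how near a continuum model comes to a real solvent is another matter. For the step at hand, 52.1 kcal/mol less 2.1 kcal/mol gives 50.0 kcal/mol, the very value computed in the conductor-like model of toluene, to the tenth; with nothing taken off the gap would be 2.1 kcal/mol.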